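`CCC[C:4]#[N+:6][S-:3].c1csc([CH:8]=[CH2:2])n1`

Start with what you can read off the drawing. In the left-hand molecule a propyl chain sits on C4, and C4 is triply bonded to N6. N6 carries a positive formal charge, and S3, bonded to N6, carries a negative one. The right-hand molecule is a thiazole ring with a vinyl group on it. C8 is the vinyl carbon bonded to the ring, at the ring carbon that stands between the ring's sulfur and its nitrogen. C2 is the methylene end of the vinyl group.

Here is the step as drawn: `CCC[C:4]#[N+:6][S-:3].c1csc([CH:8]=[CH2:2])n1>>CCC[C:4]1=[N:6][S:3][CH2:2][C@@H:8]1c1nccs1`

What do you see when you compare the two sides? Two bonds form, C4-C8 and S3-C2. C4-N6 drops to a double bond, and C8-C2 drops to a single bond. The drawn product holds a new five-membered ring with one sulfur and one nitrogen in it, and the thiazole ring hangs on that new ring. Which end of the vinyl group meets which end of the other molecule? Read the labels: the carbon with the propyl chain bonds to the carbon with the thiazole ring, and the sulfur bonds to the methylene end. In the product, C8 still carries its thiazole ring and one hydrogen, and C4 still carries its propyl chain.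

The step drawn here, read from left to right, is a 1,3-dipolar cycloaddition of a nitrile sulfide to an alkene.

That leaves you with three open questions. Where does the transition state lie? How high is it? In how many stages do the bonds change?

You need two conventions before we walk the path. Barriers are counted from the complex of the two partners; unless something else is named they are given in electronic energy, in the gas phase, at B3LYP-D3(BJ)/def2-SVP. For the bonds, the bond orders are of Wiberg's kind, in the IAO basis.

Where, then, is the top of the path? The transition state lies at 44% of the stretch of the path in which the bonds change. Look there at the two pairs of atoms that are joining, C4 with C8 and S3 with C2. 44% into the stretch of the path in which the bonds change, the electronic energy at B3LYP-D3(BJ)/def2-SVP in the gas phase stands at 9.7 kcal/mol above the complex of the two partners; C4-C8 is 2.27 Å long (bond order 0.26), S3-C2 is 2.55 Å long (0.36).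

How high is that top? The climb comes out as a 9.7 kcal/mol barrier in electronic energy above the complex of the two partners at B3LYP-D3(BJ)/def2-SVP in the gas phase. Beside it stands an 11.8 kcal/mol barrier in electronic energy above the complex of the two partners at ωB97M-V/def2-TZVP//B3LYP-D3(BJ)/def2-SVP in the gas phase.

And how would you place this transition state on the way from one side to the other? Judged by how far the bond changes have come, the transition state is early.

How many stages does the path have? Along the path the bonds change in one stage.

Now go on past the top and look at the same two pairs of atoms once more. 97% into the stretch of the path in which the bonds change, the electronic energy at B3LYP-D3(BJ)/def2-SVP in the gas phase stands at 21.1 kcal/mol below the complex of the two partners; C4-C8 is 1.63 Å long (bond order 0.89), S3-C2 is 2.07 Å long (0.89). The point at 97% of that stretch is not the path's end: its energy stands 9.7 kcal/mol above the minimum at the product end of the path. The calculation gives a -30.8 kcal/mol reaction energy in electronic energy between the minima at the two ends of the path at B3LYP-D3(BJ)/def2-SVP in the gas phase. On the same geometries the more reliable ωB97M-V/def2-TZVP gives this step a reaction energy of -40.6 kcal/mol.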